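Read as drawn, `CC(=O)O/[CH:2]=[CH:4]/[CH:7]=[CH2:6].O=C1NC(=O)[CH:5]=[CH:9]1>>CC(=O)O[C@H:2]1[CH:4]=[CH:7][CH2:6][C@@H:9]2C(=O)NC(=O)[C@H:5]12` puts an acetoxy group directly on C2, one end of the chain C2, C4, C7, C6, while C6 at the other end is a methylene end. In the second molecule, C5 and C9 each carry one carbonyl group of a five-membered imide ring.

As drawn, from left to right, this step is a Diels-Alder reaction.

Two bonds form, C6-C9 and C2-C5, and the reacting atoms make a ring of six atoms at the exo transition state. C7-C4 rises to a double bond, and C2-C4, C6-C7 and C9-C5 each drop to a single bond.

The forecaster reasoned that the oxygen on C2 would raise the filled frontier orbital of the diene. It thought the two carbonyl groups would lower the empty orbital of the other partner. The forecaster judged that pairing a good match, and it reasoned that the barrier should reflect it. The forecaster reasoned that turning two pi bonds into two sigma bonds should release energy. It thought the new fused ring system and the lost conjugation of the diene would take back part of that gain.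

For the numbers that answer this, the level is ωB97M-V/def2-TZVP//B3LYP-D3(BJ)/def2-SVP in the gas phase, the energies are given in electronic energy and a barrier is counted from the separated molecules, unless something else is named. The calculation places the saddle point at a barrier of 12.6 kcal/mol above the separated molecules, in electronic energy at ωB97M-V/def2-TZVP//B3LYP-D3(BJ)/def2-SVP in the gas phase. The blind forecast of 15.0 kcal/mol for the barrier in electronic energy above the separated molecules at ωB97M-V/def2-TZVP//B3LYP-D3(BJ)/def2-SVP in the gas phase was 2.4 kcal/mol too high.

The next kind of energy brings in the zero-point term, with a barrier of 14.4 kcal/mol above the separated molecules, in electronic energy with zero-point energy at ωB97M-V/def2-TZVP//B3LYP-D3(BJ)/def2-SVP in the gas phase.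

The enthalpy of activation is the enthalpy difference between the transition state and the starting point, which includes the vibrational, rotational and translational energy and the pressure-volume term.

Its value for this step is a barrier of 13.5 kcal/mol above the separated molecules, in enthalpy at ωB97M-V/def2-TZVP//B3LYP-D3(BJ)/def2-SVP in the gas phase. The free-energy count comes to a barrier of 28.3 kcal/mol above the separated molecules, in free energy (harmonic, 1 atm) at ωB97M-V/def2-TZVP//B3LYP-D3(BJ)/def2-SVP in the gas phase. A separate treatment of the low modes yields a barrier of 28.5 kcal/mol above the separated molecules, in free energy (low modes after Grimme, 1 atm) at ωB97M-V/def2-TZVP//B3LYP-D3(BJ)/def2-SVP in the gas phase. A change of standard state yields a barrier of 26.6 kcal/mol above the separated molecules, in free energy (low modes after Grimme, 1 M) at ωB97M-V/def2-TZVP//B3LYP-D3(BJ)/def2-SVP in the gas phase. The harmonic counterpart stands at a barrier of 26.4 kcal/mol above the separated molecules, in free energy (harmonic, 1 M) at ωB97M-V/def2-TZVP//B3LYP-D3(BJ)/def2-SVP in the gas phase.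

The second possible zero is the complex that the two partners form, the minimum at the reactant end of the path. Counted from that complex, the same saddle point stands at a barrier of 19.2 kcal/mol above the complex of the two partners, in electronic energy at ωB97M-V/def2-TZVP//B3LYP-D3(BJ)/def2-SVP in the gas phase. The corresponding low-mode count is a barrier of 21.7 kcal/mol above the complex of the two partners, in free energy (low modes after Grimme, 1 atm) at ωB97M-V/def2-TZVP//B3LYP-D3(BJ)/def2-SVP in the gas phase.

The path ends in the bicyclic product. The step has a reaction energy of -41.1 kcal/mol between the minima at the two ends of the path, in electronic energy at ωB97M-V/def2-TZVP//B3LYP-D3(BJ)/def2-SVP in the gas phase. The geometry method has a reaction energy of -36.8 kcal/mol between the minima at the two ends of the path, in electronic energy at B3LYP-D3(BJ)/def2-SVP in the gas phase. The two sides show a reaction energy of -47.7 kcal/mol between the separate, relaxed molecules of the two sides, in electronic energy at ωB97M-V/def2-TZVP//B3LYP-D3(BJ)/def2-SVP in the gas phase. The blind forecast of -33.0 kcal/mol for the reaction energy in electronic energy between the separate, relaxed molecules of the two sides at ωB97M-V/def2-TZVP//B3LYP-D3(BJ)/def2-SVP in the gas phase was 14.7 kcal/mol too high.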